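Let us start with what is drawn on the board. The diene is `C=C(C)C(=C)F`, with labels `C[C:7](=[CH2:4])[C:5](F)=[CH2:2]`: its two methylene ends are C2 and C4, the inner carbon C5 bears a fluorine, and the inner carbon C7 bears a methyl group. The partner is `CC[CH:3]=[O:9]`, an aldehyde whose carbonyl carbon C3 carries an ethyl group and a hydrogen, with O9 as its oxygen. In the product `CC[C@H:3]1[CH2:2][C:5](F)=[C:7](C)[CH2:4][O:9]1` we see that C2-C3 forms and that C4-O9 forms. C2-C5 drops to a single bond, C7-C4 drops to a single bond, C3-O9 drops to a single bond, and C5-C7 rises to a double bond. At the transition state the reacting atoms form a ring of six atoms, in the endo shape.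

Before we look at any energy, we recall what a forecaster made of these drawings alone. The forecaster reasoned that a carbonyl group is a poor partner for such a diene because its pi bond is strong. It reasoned that methyl and fluorine should do little to ease the climb, and that the plain aliphatic aldehyde should bring no help either. For the reaction energy, the forecaster expected a release of energy from trading two pi bonds for two sigma bonds, and it thought that the strong carbonyl pi bond would keep this release below that of an all-carbon case.

Now we need a convention: what follows is electronic energy at ωB97M-V/def2-TZVP on geometries from B3LYP-D3(BJ)/def2-SVP in the gas phase wherever nothing else is named, with each barrier counted from the separated molecules. For this saddle point we write down a barrier of 26.3 kcal/mol in electronic energy above the separated molecules at ωB97M-V/def2-TZVP//B3LYP-D3(BJ)/def2-SVP in the gas phase. The blind forecast of 28.0 kcal/mol for the barrier in electronic energy above the separated molecules at ωB97M-V/def2-TZVP//B3LYP-D3(BJ)/def2-SVP in the gas phase was 1.7 kcal/mol too high, which counts as a hit. Across the whole step we have a reaction energy of -27.4 kcal/mol in electronic energy between the separate, relaxed molecules of the two sides at ωB97M-V/def2-TZVP//B3LYP-D3(BJ)/def2-SVP in the gas phase. On that second quantity, the blind forecast of -20.0 kcal/mol for the reaction energy in electronic energy between the separate, relaxed molecules of the two sides at ωB97M-V/def2-TZVP//B3LYP-D3(BJ)/def2-SVP in the gas phase was 7.4 kcal/mol too high.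

The same saddle point can be quoted in other kinds of energy, and we walk through them in turn. With zero-point energy we get a barrier of 28.1 kcal/mol in electronic energy with zero-point energy above the separated molecules at ωB97M-V/def2-TZVP//B3LYP-D3(BJ)/def2-SVP in the gas phase. The enthalpy of activation is the enthalpy of the saddle point minus that of the starting molecules, thermal terms included. Here it comes out as a barrier of 27.4 kcal/mol in enthalpy above the separated molecules at ωB97M-V/def2-TZVP//B3LYP-D3(BJ)/def2-SVP in the gas phase. Next on the board stands a barrier of 40.8 kcal/mol in free energy (harmonic, 1 atm) above the separated molecules at ωB97M-V/def2-TZVP//B3LYP-D3(BJ)/def2-SVP in the gas phase. Treating the low modes differently yields a barrier of 41.3 kcal/mol in free energy (low modes after Grimme, 1 atm) above the separated molecules at ωB97M-V/def2-TZVP//B3LYP-D3(BJ)/def2-SVP in the gas phase. Changing the standard state leaves us with a barrier of 38.9 kcal/mol in free energy (harmonic, 1 M) above the separated molecules at ωB97M-V/def2-TZVP//B3LYP-D3(BJ)/def2-SVP in the gas phase.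

Finally we keep the geometries and change the level: on the geometries optimised at B3LYP-D3(BJ)/def2-SVP, the saddle point's and those of the minima on both sides, the barrier in electronic energy above the separated molecules in the gas phase comes to 21.0 kcal/mol at B3LYP-D3(BJ)/def2-SVP, 24.6 kcal/mol at B3LYP-D3(BJ)/def2-TZVP, 21.4 kcal/mol at PBE0-D3(BJ)/def2-TZVP, 24.0 kcal/mol at ωB97X-D/def2-SVP and 26.3 kcal/mol at ωB97M-V/def2-TZVP. Against the geometry's own level, going from B3LYP-D3(BJ)/def2-SVP to B3LYP-D3(BJ)/def2-TZVP//B3LYP-D3(BJ)/def2-SVP, in electronic energy in the gas phase, raises the barrier, counted from the separated molecules, by 3.6 kcal/mol. With another functional, going from B3LYP-D3(BJ)/def2-SVP to PBE0-D3(BJ)/def2-TZVP//B3LYP-D3(BJ)/def2-SVP, in electronic energy in the gas phase, moves the barrier, counted from the separated molecules, by 0.5 kcal/mol, which counts as about the same. And in the small basis, going from B3LYP-D3(BJ)/def2-SVP to ωB97X-D/def2-SVP//B3LYP-D3(BJ)/def2-SVP, in electronic energy in the gas phase, raises the barrier, counted from the separated molecules, by 3.1 kcal/mol.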